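The bonds to look at in `Clc1cccc(C2([S@@H+:1][SiH2-:4])CC2)c1>>Clc1cccc(C2([S:1][SiH3:4])CC2)c1` are two: Si4-H1 forms and S1-H1 breaks. As drawn, from left to right, this step is a shift of a hydrogen from sulfur to silicon in the Lewis adduct of a silylene with a single thiol molecule, the second half of the insertion into the S-H bond, computed in the gas phase. As drawn, the starting material has H1 on S1, a formal plus charge on S1 and a formal minus charge on Si4, and S1 and Si4 are joined to each other. The cyclopropane ring and the chlorophenyl group are drawn the same on both sides. So the job at hand is one hydrogen moving between two neighbouring atoms.

How high is that hop? And when somebody quotes "the barrier", which number do they mean: what kind of energy, counted from where?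

Unless something else is named, barriers are counted from the reactant at its lowest located minimum and given in electronic energy, in the gas phase, at ωB97M-V/def2-TZVP//B3LYP-D3(BJ)/def2-SVP. On that footing the calculation gives a barrier of 19.6 kcal/mol at ωB97M-V/def2-TZVP//B3LYP-D3(BJ)/def2-SVP in the gas phase, in electronic energy, above the reactant at its lowest located minimum. Bare electronic energy is one entry on the bill; the same saddle point can be priced again, term by term. Zero-point energy brings a barrier of 17.3 kcal/mol at ωB97M-V/def2-TZVP//B3LYP-D3(BJ)/def2-SVP in the gas phase, in electronic energy with zero-point energy, above the reactant at its lowest located minimum. Enthalpy comes with a barrier of 17.2 kcal/mol at ωB97M-V/def2-TZVP//B3LYP-D3(BJ)/def2-SVP in the gas phase, in enthalpy, above the reactant at its lowest located minimum. Free energy is next, with a barrier of 17.2 kcal/mol at ωB97M-V/def2-TZVP//B3LYP-D3(BJ)/def2-SVP in the gas phase, in free energy (harmonic, 1 atm), above the reactant at its lowest located minimum.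

The treatment of low modes after Grimme places each vibration's entropy between that of a harmonic oscillator and that of a free rotor, the softer the vibration the closer to the rotor, and leaves zero-point energy and enthalpy harmonic. That treatment gives a barrier of 17.3 kcal/mol at ωB97M-V/def2-TZVP//B3LYP-D3(BJ)/def2-SVP in the gas phase, in free energy (low modes after Grimme, 1 atm), above the reactant at its lowest located minimum. At B3LYP-D3(BJ)/def2-SVP in the gas phase, free energy (low modes after Grimme, 1 atm) in place of electronic energy lowers the barrier, counted from the reactant at its lowest located minimum, by 2.3 kcal/mol. Changing the standard state brings a barrier of 17.2 kcal/mol at ωB97M-V/def2-TZVP//B3LYP-D3(BJ)/def2-SVP in the gas phase, in free energy (harmonic, 1 M), above the reactant at its lowest located minimum, and with the low-mode treatment a barrier of 17.3 kcal/mol at ωB97M-V/def2-TZVP//B3LYP-D3(BJ)/def2-SVP in the gas phase, in free energy (low modes after Grimme, 1 M), above the reactant at its lowest located minimum.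

Then there is the question of where the count begins. The path of this hop starts at a minimum of its own, which makes a second starting point. The climb from there is a barrier of 17.0 kcal/mol at ωB97M-V/def2-TZVP//B3LYP-D3(BJ)/def2-SVP in the gas phase, in electronic energy, above the minimum at the reactant end of the path.

Where does the step lead? The product carries the former H1 on Si4 and shows no formal charges. The step has a reaction energy of -48.1 kcal/mol at ωB97M-V/def2-TZVP//B3LYP-D3(BJ)/def2-SVP in the gas phase, in electronic energy, between the minima at the two ends of the path. The calculation also has a reaction energy of -46.8 kcal/mol at B3LYP-D3(BJ)/def2-SVP in the gas phase, in electronic energy, between the minima at the two ends of the path.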